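The first thought on seeing `[c:6]1([O:9][CH2:4][CH:5]=[CH2:2])[cH:3][c:1]2oc(=O)c(c(c2cc1C(C)(C)C)C)Cc1cnc(NC(Nc2c(cccc2)OC)=O)cc1>>COc1ccccc1NC(Nc1ccc(Cc2c(c3C=C([C:6](=[O:9])[C@@H:3]([c:1]3oc2=O)[CH2:2][CH:5]=[CH2:4])C(C)(C)C)C)cn1)=O` would be of the allyl group on O9 moving over to the ring carbon C3.

The drawing shows the Claisen rearrangement of an allyl aryl ether.

Which bonds change? In the reactant, O9 joins the allyl chain through C4 to the ring carbon C6, and C2 is the methylene end of that chain. C3 carries a hydrogen and stands next to C6. The other neighbour of C6 carries the tert-butyl group. C2-C3 forms and C4-O9 breaks. In the product, O9 is a ketone oxygen on C6, and C4 is the methylene end of the allyl chain on C3.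

How high should the barrier be? The forecaster reasoned that the main cost would be the benzo ring giving up its benzene character. It expected this to make the step much harder than the aliphatic version. Three features should lower the barrier a little. The forecaster thought that C6-C3 had enhanced double-bond character. It reasoned that the pyranone ring would offer extra conjugation in the product. It argued that the tert-butyl group would push the allyl group toward C3 and pre-organise the reactant. It assumed no polar stabilisation in the gas phase.

How stretched should the two bonds be? The forecaster pictured a fairly loose transition state with the aryloxy fragment as a good leaving partner. It expected C4-O9 to be well stretched. It expected C2-C3 to be long too, because bond breaking should outrun bond making here.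

The origin of the energies and coordinates is OrbMol v2, which is a neural network potential. Counting starts at the path's first minimum, with gas-phase electronic energy.

How high is the climb? The computation yields a barrier that comes to 36.5 kcal/mol. The blind guess of 34.0 kcal/mol for the barrier lay 2.5 kcal/mol too low. The step as a whole carries a reaction energy of 4.7 kcal/mol between the two end minima. The barrier comes from a single initial conformer.

How far have the bonds changed at the saddle point? The bond orders are of Wiberg's kind, computed with GFN2-xTB. The two bonds drawn as forming and breaking show a C2-C3 bond order of 0.34 at the transition state and a C4-O9 bond order of 0.34. Within the ring, the saddle point has a C6-C3 bond order of 1.21 and a C3-C1 bond order of 1.22. On the oxygen and the allyl chain there stand an O9-C6 bond order of 1.43, a C5-C4 bond order of 1.46 and a C2-C5 bond order of 1.48.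

What are the lengths? Take the carbon-oxygen bond. The reactant has C4-O9 at 1.43 Å at the path's reactant end, and the saddle point has C4-O9 of length 2.04 Å in the transition state. The forecast of 2.15 Å for C4-O9 turned out 0.11 Å too long.

Next comes the carbon-carbon bond. The saddle point has C2-C3 at 2.17 Å at the saddle point, and the product has C2-C3 at 1.56 Å at the end of the path. The blind forecast of 2.30 Å for C2-C3 at the saddle point turned out 0.13 Å too long. The potential was built to copy ωB97M-V with def2-TZVPD. A correction fitted to DFT on similar steps lowered the energy of the saddle point by three tenths of a kcal/mol.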